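Come with me to the reactant end of the path, where no bond has started to change, and read the reaction as drawn: `COC[Se:2]C.CC(C)[C:8](=[O:1])[O:3][OH:7]>>COC[Se@:2](C)=[O:7].CC(C)[C:8]([OH:1])=[O:3]`. The step drawn here, read from left to right, is an oxidation of a selenide to the selenoxide by a peracid. Take the left side. In the selenide, Se2 carries a methyl group and a methoxymethyl group. In the peracid, C8 carries the isopropyl group, is double-bonded to O1 and single-bonded to O3, and a chain runs on from O3 to O7 and from O7 to H7. Now compare the right side, and you can read off the drawing that four bonds form or break: Se2-O7 forms, H7-O1 forms, O7-H7 breaks and O7-O3 breaks. C8-O1 drops to a single bond and O3-C8 rises to a double bond. So O7 ends on Se2, and H7 ends on O1. Se2 keeps both of its carbon groups, and the isopropyl group stays on C8. With those bonds in mind, you can walk along the path.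

Two conventions for what comes next. What follows is electronic energy at B3LYP-D3(BJ)/def2-SVP in the gas phase, with each barrier counted from the complex of the two partners, wherever nothing else is named. Also, by bond order is meant the Wiberg bond order in the IAO basis.

Fix your eye on O7, which stands in three of those four bonds. In the calculation, at 2% of the stretch of the path in which the bonds change, the electronic energy at B3LYP-D3(BJ)/def2-SVP in the gas phase is 5.3 kcal/mol above the complex of the two partners, with Se2-O7 at 2.62 Å (bond order 0.11), H7-O1 at 1.82 Å (0.08), O7-H7 at 0.99 Å (0.76), O7-O3 at 1.50 Å (0.86).

Where does the transition state lie? The transition state comes at 28% of the stretch of the path in which the bonds change. How far have the four bonds come there? The four forming and breaking bonds have made 21% of their change in bond order at the transition state, on average: by that measure (under 40% early, over 60% late) it is early; where it lies on the way, in per cent of the stretch, is another measure. How high is that transition state? The climb comes out as a barrier of 8.1 kcal/mol at B3LYP-D3(BJ)/def2-SVP in the gas phase, in electronic energy, above the complex of the two partners. Beside it stands a barrier of 17.3 kcal/mol at ωB97M-V/def2-TZVP//B3LYP-D3(BJ)/def2-SVP in the gas phase, in electronic energy, above the complex of the two partners. Which is further along at the transition state, Se2-O7 or O7-H7? At the transition state, Se2-O7 is further along than O7-H7. And O7-O3 set against H7-O1? O7-O3 is further along than H7-O1 at the transition state.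

Do the bonds change together or one after the other? Along the path Se2-O7 changes before O7-H7, and along the path H7-O1 lags behind O7-O3. Where do Se2-O7 and O7-O3 each reach half of their change? Se2-O7 reaches half of its change at 46% of the stretch of the path in which the bonds change, and O7-O3 reaches half of its change at 37% of that stretch. And what about the two bonds at H7, O7-H7 and H7-O1? Along the path H7-O1 and O7-H7 change together. At what point do they reach half of their change? H7-O1 reaches half of its change at 91% of the stretch of the path in which the bonds change, and O7-H7 reaches half of its change at 92% of that stretch. The path has a single stage.

Now look at H7 and the two oxygen atoms O7 and O1. Next on the path, at 99% of the stretch of the path in which the bonds change, the electronic energy at B3LYP-D3(BJ)/def2-SVP in the gas phase is 13.4 kcal/mol below the complex of the two partners, with Se2-O7 at 1.77 Å (bond order 1.03), H7-O1 at 1.12 Å (0.58), O7-H7 at 1.42 Å (0.28), O7-O3 at 2.38 Å (0.03). At 99% of that stretch the path is not yet at its end: the energy there lies 27.5 kcal/mol above the minimum at the product end of the path. The calculation gives a reaction energy of -40.9 kcal/mol at B3LYP-D3(BJ)/def2-SVP in the gas phase, in electronic energy, between the minima at the two ends of the path.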